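`N#C[C:10]1=[C:3](c2ccc(Br)cc2)[O:5][C:1](=[O:8])[C:4]1=[O:6]>>N#C[C:10]([C:3](c1ccc(Br)cc1)=[O:5])=[C:4]=[O:6].[C-:1]#[O+:8]`

`CCC[C:3]1=[C:10](C#N)[C:4](=[O:6])[C:1](=[O:8])[O:5]1>>CCC[C:3]([C:10](C#N)=[C:4]=[O:6])=[O:5].[C-:1]#[O+:8]`

Taken from left to right as drawn, the one reaction is a loss of carbon monoxide from a furan-2,3-dione to an alpha-oxoketene and so is the other.

The single change between the two structures is the group on C3: a 4-bromophenyl group in the 4-bromophenyl member, a propyl group in the propyl member. The left-hand side of each reaction holds one molecule, a five-membered ring of C1, C4, C10, C3 and O5, with a cyano group on C10 and carbonyl oxygens O6 on C4 and O8 on C1. The right-hand side holds two molecules: an open-chain ketene and carbon monoxide.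

The bond changes are the same in both members. Two bonds break, O5-C1 and C1-C4, and the ring is gone. C1 and O8 make up the carbon monoxide, and C1-O8 rises to a triple bond. O5-C3 rises to a double bond, which makes C3 a ketone carbon. C4-C10 rises to a double bond, which gives the ketene unit of C10, C4 and O6. C10-C3 drops to a single bond.

The varied group stands directly on C3 on both sides, on an atom whose bonds change. On the left-hand side, C3 is the ring atom between C10 and O5, and O5 separates it from C1. On the right-hand side, C3 is the ketone carbon joined to the ketene carbon C10.

Neither the kind of energy nor the medium changes: each number is an electronic reaction energy in the gas phase; reaction energies are ranked with their signs, the more negative being the lower, and not ranked at 1.0 kcal/mol or less apart; the structures of reactants and products were optimised once, at B3LYP-D3(BJ)/def2-SVP, and both levels use them; a reaction energy is, for both members, the difference between the separate, relaxed molecules of the two sides, left-hand side subtracted from right-hand side.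

At M06-2X/def2-TZVP the 4-bromophenyl member shows a reaction energy of 17.9 kcal/mol, the propyl member one of 15.4 kcal/mol, so that the propyl member lies 2.5 kcal/mol lower.

At ωB97M-V/def2-TZVP, 17.0 kcal/mol is computed as the reaction energy of the 4-bromophenyl member, 15.4 kcal/mol as that of the propyl member; the difference comes to 1.6 kcal/mol, and the lower value belongs to the propyl member.

Run the propyl member's reaction forwards and the 4-bromophenyl member's backwards, on paper: the energy of that exchange is the propyl member's reaction energy less the 4-bromophenyl member's.

The step from M06-2X/def2-TZVP to ωB97M-V/def2-TZVP changes the reaction energy of the 4-bromophenyl member by -0.9 kcal/mol and that of the propyl member by 0.0 kcal/mol: the difference goes from -2.5 kcal/mol to -1.6 kcal/mol, a change of 0.9 kcal/mol.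

For 345 pairs from 238 reactions of the class, this change of level shifts a reaction energy by 0.6 kcal/mol and the difference within a pair by 0.2 kcal/mol, median sizes; in eight pairs out of ten the difference changes by at most 0.7 kcal/mol; of 197 pairs with a lower member at M06-2X/def2-TZVP, that member is still the lower at ωB97M-V/def2-TZVP in 184, the other one in none, and the call is too close in 13; this pair is part of that count.

If the pair is a new one of this class, the difference at M06-2X/def2-TZVP serves as the estimate at ωB97M-V/def2-TZVP, to within 0.7 kcal/mol eight times out of ten; of the 197 ranked pairs the ranking survives in 184; for a single reaction energy the median shift is 0.6 kcal/mol, two times the difference's 0.2 kcal/mol or more; whether either level is right in itself, these counts do not say.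

Carried over unchanged, this pair's difference would be off by 0.9 kcal/mol, outside the 0.7 kcal/mol allowed; and the propyl member keeps the lower reaction energy from M06-2X/def2-TZVP to ωB97M-V/def2-TZVP.

How often such an estimate holds was counted on some computed cases of the class; for further cases it may hold less often.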